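The forecaster saw the two drawn structures, the list of bonds that change, the level and the medium; it saw no energy, no distance and no bond order from the calculation. The reactant `C[C:8]1=[C:3](O)[NH:6][CH2:4][CH2:9]1` is a ring of five atoms. In it C3 carries the hydroxyl group and is joined to N6, C8 carries the methyl group, and C4 and C9 are the two saturated ring carbons. The product `[CH2:9]=[C:8](C)/[C:3](O)=[NH+:6]\[CH2-:4]` is an open chain, drawn with a positive formal charge on N6 and a negative one on C4. Between the two drawings C4-C9 breaks, and no new bond appears in exchange. C9-C8 and C3-N6 rise to double bonds, and C3-C8 drops to a single bond.

The forecaster reasoned that the electron pair of the breaking bond would stay with C4, next to the nitrogen. It reasoned that a bond between two saturated carbons would be given up with no new bond to pay for it. The separated charges of the open form should find poor compensation in the absence of a solvent, in the forecaster's view. The forecaster thought that the hydroxyl group, the methyl group and the extended conjugation would help somewhat, but that the carbanion end would have no other support. The forecaster concluded that the step would cost much energy, so the transition state should be late and the breaking bond should be stretched beyond a normal single bond yet short of full separation. The barrier was expected to carry the cost of making the charge-separated product.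

Now the calculation, geometry first. The path has a single stage, and the saddle point has a single imaginary frequency of 344i cm-1. The calculation gives a C4-C9 distance of 1.55 Å at the reactant end of the path and a C4-C9 distance of 2.53 Å at the transition state. For the electronic description, charges are IAO charges and bond orders are Wiberg bond orders in the IAO basis, at B3LYP-D3(BJ)/def2-SVP. The breaking bond keeps a C4-C9 bond order of 0.43 at the transition state, and C4-C9 has covered 70% of the way to its product bond order. Around the ring the calculation gives a C4-N6 bond order of 1.24, a C9-C8 bond order of 1.45 and a C3-C8 bond order of 1.36. On the carbon beside nitrogen the calculation gives a charge of -0.12 e on C4 at the reactant end of the path and a charge of -0.31 e on C4 at the transition state. Its former partner carries a charge of -0.23 e on C9 at the reactant end of the path and a charge of -0.33 e on C9 at the transition state.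

The remaining question is what the opening costs. For the energies, the level is ωB97M-V/def2-TZVP//B3LYP-D3(BJ)/def2-SVP in the gas phase and the energies are given in electronic energy, unless something else is named; a barrier is counted from the minimum at the reactant end of the path. The calculation gives a reaction energy of 51.2 kcal/mol in electronic energy between the minima at the two ends of the path at ωB97M-V/def2-TZVP//B3LYP-D3(BJ)/def2-SVP in the gas phase. The climb to the saddle point comes out as a barrier of 58.2 kcal/mol in electronic energy above the minimum at the reactant end of the path at ωB97M-V/def2-TZVP//B3LYP-D3(BJ)/def2-SVP in the gas phase.

On the place of the saddle point along the path: the blind forecast that the transition state would be late holds: the saddle point is late. On the breaking bond: the blind forecast of 2.30 Å for C4-C9 at the transition state came out 0.23 Å too short. On the height of the climb: the blind forecast of 55.0 kcal/mol for the barrier in electronic energy above the minimum at the reactant end of the path at ωB97M-V/def2-TZVP//B3LYP-D3(BJ)/def2-SVP in the gas phase came out 3.2 kcal/mol too low.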